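What does it cost the isopropyl radical to make one new carbon-carbon bond to the substrate in `C(=O)(/C=C/c1ccc(O)c(c1)OC)c1cccc(-n2nnc([C:7](=[CH2:3])C)c2)c1.C[CH:6]C>>n1(-c2cccc(C(=O)/C=C/c3ccc(O)c(c3)OC)c2)nnc(c1)[C:7](C)[CH2:3][CH:6](C)C`? Read the drawing with care. What happens here is an addition of a carbon radical to the methylene end of a vinyl arene. One bond forms, C3-C6, between the methylene carbon C3 of the substrate and the radical carbon C6, which bears two methyl groups. C3-C7 becomes single. C7 carries a methyl group and a ring carbon. That ring is five-membered, with three nitrogens. In the product as drawn, the unpaired electron stands on C7.

Two things have to be known about the geometry. How close must C6 come to C3 in the transition state? And how much has C3-C7 stretched there? Take the reactant for comparison: the calculation returns a C3-C7 length of 1.33 Å at the path's start. The optimised transition state shows C3-C6 of length 2.33 Å at the transition state, beside C3-C7 at 1.35 Å in the transition state. The product has C3-C6 at 1.55 Å in the path's last minimum, beside C3-C7 at 1.49 Å at the product end.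

Now the opening question needs an energy. For that, barriers count from the complex of the two partners, as gas-phase electronic energy. Both energies and geometries were taken from the neural network potential OrbMol v2. The price of the C3-C6 bond is a barrier that comes to 8.9 kcal/mol. And what is the balance between the two sides? For the whole step the calculation finds a reaction energy that comes to -25.8 kcal/mol between the two end minima. The barrier starts from one conformer and arrangement of the partners, and a lower one may exist. The potential approximates ωB97M-V/def2-TZVPD.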